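`CO[CH:1]=[C:7]=O.COC(=O)OC[CH:5]=[O:3]>>COC(=O)OC[C@@H:5]1[C@H:1](OC)[C:7](=O)[O:3]1`

`O=[C:7]=[CH:1]Br.COC(=O)OC[CH:5]=[O:3]>>COC(=O)OC[C@@H:5]1[C@H:1](Br)[C:7](=O)[O:3]1`

The two reactions drawn here belong to one class: read from left to right, each is a [2+2] cycloaddition of a ketene with a carbonyl compound to a beta-lactone.

The one change between the two structures is the group on C1 of the ketene: the methoxy member has a methoxy group there, the bromo member a bromine atom. In each ketene, C1 carries that group and a hydrogen and is double-bonded to C7, and C7 is double-bonded to the ketene oxygen. The second molecule is the same aldehyde in both members: its carbonyl carbon C5 bears a hydrogen and is double-bonded to O3, and a methylene group links C5 to the oxygen of a methyl carbonate. Two bonds form in both members, C1-C5 and C7-O3. C1-C7 drops to a single bond, and C5-O3 drops to a single bond. The changed group stands directly on C1, an atom that gains a new bond. Each product holds a four-membered ring, a beta-lactone. Its ring runs C1, C5, O3, C7 and back to C1; C7 keeps its carbonyl oxygen outside the ring, C1 keeps the methoxy group or the bromine atom, and C5 keeps the methylene group with the carbonate.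

The energies in both media rest on the geometries optimised in the gas phase; for either member a barrier is the height above the separated molecules; two barriers that lie 1.0 kcal/mol or less apart count as too close to call; electronic energy and the level B3LYP-D3(BJ)/def2-SVP hold for every barrier here.

The methoxy member comes to a barrier of 6.7 kcal/mol in the gas phase, the bromo member to one of 14.8 kcal/mol; the methoxy member's is the lower by 8.1 kcal/mol.

In a conductor-like polarizable continuum model of toluene, the methoxy member has a barrier of 8.5 kcal/mol and the bromo member one of 16.0 kcal/mol; the gap is 7.5 kcal/mol, and the lower barrier is the methoxy member's.

With the change of medium the methoxy member's barrier moves by +1.8 kcal/mol and the bromo member's by +1.2 kcal/mol: the gap (the bromo member's barrier less the methoxy member's) goes from +8.1 kcal/mol to +7.5 kcal/mol and so moves by 0.6 kcal/mol.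

Taking the counted pairs of the class together, 458 pairs of 356 reactions, barriers move by 0.5 kcal/mol in the median, gaps by 0.3 kcal/mol, each taken without its sign; in eight of ten pairs the gap moves by 0.7 kcal/mol at most; among the 335 pairs with a called gap in the gas phase the order is the same in the conductor-like model of toluene for 318, the other way round for none and too close to call for 17; the count holds this pair too.

When a further pair of the class is taken up, the gap in the gas phase carries over to the conductor-like model of toluene as it is, within 0.7 kcal/mol in eight cases of ten; a single barrier moves further, though by less than twice as much: 0.5 kcal/mol in the median against 0.3 kcal/mol; what is counted is how the change of medium carries through a pair, not the error of the continuum model.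

For this pair the gap's move is 0.6 kcal/mol: within the 0.7 kcal/mol of eight in ten; the methoxy member has the lower barrier in the gas phase and in the conductor-like model of toluene alike: the order holds.

How often such an estimate holds was counted on some computed cases of the class; for further cases it may hold less often.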